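`[CH3:7][OH:3].FC[CH:6]=[O:4]>>[CH2:7]=[O:3].FC[CH2:6][OH:4]`

`[CH3:7][OH:3].COC(=O)OC[CH:6]=[O:4]>>[CH2:7]=[O:3].COC(=O)OC[CH2:6][OH:4]`

Read from left to right, both reactions drawn here are of one class: each is an uncatalysed transfer of two hydrogens from an alcohol to a carbonyl group.

In both reactions the alcohol is methanol, `[CH3:7][OH:3]`: its carbon C7 carries H7 and the hydroxyl oxygen O3, and O3 carries H3. In both, the other molecule is an aldehyde, with a carbonyl group joining C6 to O4 and a methylene carbon bonded to C6. Two bonds form, H7-C6 and H3-O4, and two break, H7-C7 and O3-H3. C7-O3 rises to a double bond, and C6-O4 drops to a single bond. The one group that is changed stands on the methylene carbon. In the fluoro member the aldehyde is `[O:4]=[CH:6]CF`, with a fluorine atom at that position; in the methoxycarbonyloxy member it is `COC(=O)OC[CH:6]=[O:4]`, with a methoxycarbonyloxy group attached there through an oxygen atom. This position is next to C6, the atom that receives H7; the group stands on no atom that gains or loses a bond. Formaldehyde, `[CH2:7]=[O:3]`, is a product of both reactions. The other product is an alcohol, with the former H7 on C6 and the former H3 on O4: `OCCF` in the fluoro member and `COC(=O)OCCO` in the methoxycarbonyloxy member.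

A gap is called only where it is larger than 1.0 kcal/mol; for either member a barrier is the height above the separated molecules; the barriers are told in electronic energy, all of them at B3LYP-D3(BJ)/def2-SVP; both media are asked on one set of geometries, optimised in the gas phase. In the gas phase, the fluoro member has a barrier of 19.6 kcal/mol and the methoxycarbonyloxy member one of 19.8 kcal/mol; with 0.2 kcal/mol between the two, the barriers are too close to call. In a conductor-like polarizable continuum model of acetonitrile the barrier is 21.8 kcal/mol for the fluoro member and 23.7 kcal/mol for the methoxycarbonyloxy member, a gap of 1.9 kcal/mol with the fluoro member as the lower. The change from the gas phase to the conductor-like model of acetonitrile moves the fluoro member's barrier by +2.2 kcal/mol and the methoxycarbonyloxy member's by +3.9 kcal/mol: the gap (the methoxycarbonyloxy member's barrier less the fluoro member's) goes from +0.2 kcal/mol to +1.9 kcal/mol and so moves by 1.7 kcal/mol. Across 250 counted pairs of 226 reactions in this class, a single barrier moves by a median of 2.4 kcal/mol, the gap of a pair by a median of 0.4 kcal/mol, signs left aside; eight of ten gaps keep within 0.9 kcal/mol; the order that is called in the gas phase, in 136 pairs, stands in the conductor-like model of acetonitrile in 111, is turned round in none and is too close to call in 25; this pair is one of those counted. If a further pair of this class is in question, what the gap is in the gas phase serves as the estimate in the conductor-like model of acetonitrile, and 0.9 kcal/mol is what eight of ten keep within; against a gap's 0.4 kcal/mol, a barrier's own median move is 2.4 kcal/mol: twice as much or more; the 0.9 kcal/mol comes from the spread of the gaps' moves and holds nothing of the error of the continuum model. Worked on this pair: a move of 1.7 kcal/mol, beyond the 0.9 kcal/mol that eight of ten keep; too close to call in the gas phase, the pair's order is called in the conductor-like model of acetonitrile: the fluoro member has the lower barrier.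

How often such an estimate holds was counted on some computed cases of the class; for further cases it may hold less often.

With the geometries unchanged, a better level, ωB97M-V/def2-TZVP, gives gas-phase barriers of 29.0 kcal/mol for the fluoro member and 29.1 kcal/mol for the methoxycarbonyloxy member.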